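`CC(C)(C)[C:3]1=[CH:4][C@@H:1](C)[C:9](=[O:7])[CH2:8]1`

A tert-butyl group on C3 and a methyl group on C1 are the substituents that stand at the reacting atoms in the reaction as drawn: `CC(C)(C)[C:3]1=[CH:4][C@@H:1](C)[C:9](=[O:7])[CH2:8]1>>CC(C)(C)[C:3](/[CH:4]=[CH:1]/C)=[CH2:8].[C-:9]#[O+:7]`. The step drawn here, read from left to right, is a cheletropic loss of carbon monoxide from a cyclic ketone to a diene.

The ketone `C[C@@H:1]1[CH:4]=[C:3](C(C)(C)C)[CH2:8][C:9]1=[O:7]` is a five-membered ring, which runs from C1 through C4, C3, C8 and C9 and back to C1. C9 is the carbonyl carbon, double-bonded to O7, and it has two ring neighbours. C8 is a methylene carbon, bearing two hydrogens, whereas C1 is a stereocentre, bearing one hydrogen and the methyl group. The ring double bond lies between C3 and C4: C3 carries the tert-butyl group and C4 carries one hydrogen. C1 and C8 are each joined to one carbon of that double bond, C1 to C4 and C8 to C3, and C9 bridges them on the other side of the ring.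

Two bonds break, C1-C9 and C8-C9, both at the carbonyl carbon, and the ring opens. C9 and O7 then stand apart as carbon monoxide, `[C-:9]#[O+:7]`, and C9-O7, a double bond in the ketone, is a triple bond in that product. In the open-chain diene `[CH2:8]=[C:3](/[CH:4]=[CH:1]/C)C(C)(C)C`, C1-C4 rises to a double bond, drawn E, with the methyl group and C3 on opposite sides. C3-C8 rises to a double bond as well, and C4-C3 drops to a single bond that links the two new double bonds. The stereocentre at C1 is gone, and C1 now bears one hydrogen and the methyl group on a double-bond carbon. C8 is now a methylene end of the diene, attached to C3, which still bears the tert-butyl group.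

In this class one molecule passes through the saddle point; level, geometries and harmonic frequencies: B3LYP-D3(BJ)/def2-SVP; an ideal gas, 298.15 K, 1 atm; barriers count from the reactant at its lowest located minimum. Added here are the changes in zero-point energy and thermal enthalpy and the entropy term, which is minus the temperature times the change in entropy. A correction of -2.9 kcal/mol leads from 53.5 kcal/mol in electronic energy to 50.6 kcal/mol in free energy. One molecule keeps its translation and nearly all its rotation: the entropy term alone comes to -0.8 kcal/mol. Over 383 counted reactions of the class: a median of -3.0 kcal/mol, -3.6 kcal/mol to -2.4 kcal/mol for four in five; here it lies inside that range. Among these reactions a correction of -3.0 kcal/mol brought the electronic barrier to the one in free energy, within a margin of 0.6 kcal/mol, in at least four cases in five. What the median correction gives here, 50.5 kcal/mol, misses the computed 50.6 kcal/mol by 0.1 kcal/mol: inside the margin.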